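The reaction as drawn for the methyl member is `C[C:1]1=[CH:5][CH:7]=[CH:6]C1.FC(F)[CH:2]=[O:3]>>C[C@:1]12C[C@H:6]([CH:7]=[CH:5]1)[O:3][C@@H:2]2C(F)F`. The diene `C[C:1]1=[CH:5][CH:7]=[CH:6]C1` carries its methyl group on C1, and the diene of the chloro member, `Cl[C:1]1=[CH:5][CH:7]=[CH:6]C1`, carries a chlorine on that same atom. The partner in both members is the aldehyde `[O:3]=[CH:2]C(F)F`, whose difluoromethyl group stands on C2. Two bonds form: C1-C2 and C6-O3. The reacting atoms make a ring of six atoms, and the transition state in each member is endo. The group that varies stands directly on an atom that gains a bond.

The forecaster reasoned that the difluoromethyl group would leave the aldehyde strongly electron-poor. It expected the reaction to be helped by whatever raised the electron density of the diene. The methyl group should act as a weak donor on the carbon that bonds to the electrophilic C2. The forecaster judged that the inductive pull of chlorine would outweigh the weak donation of its lone pairs. Those lone pairs were also expected to add some repulsion near the carbonyl oxygen and the fluorines. The forecaster assumed that the two groups would be alike in size at the forming bond. It expected the methyl member to have the lower barrier, and it guessed a figure for the gap.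

Unless something else is named, an energy here is an electronic energy at ωB97M-V/def2-TZVP on geometries from B3LYP-D3(BJ)/def2-SVP in the gas phase and a barrier is counted from the separated molecules. The blind forecast that the methyl member would have the lower barrier holds: the barrier in electronic energy above the separated molecules at ωB97M-V/def2-TZVP//B3LYP-D3(BJ)/def2-SVP in the gas phase for the chloro member, 14.9 kcal/mol, is higher than that for the methyl member, 12.8 kcal/mol. As to the size of the gap between the members, the blind forecast of 1.5 kcal/mol for the gap by which the methyl member would lie below the other, both barriers taken in electronic energy above the separated molecules at ωB97M-V/def2-TZVP//B3LYP-D3(BJ)/def2-SVP in the gas phase, came out 0.6 kcal/mol too small, which counts as a hit. Set side by side, the barrier in electronic energy above the separated molecules at ωB97M-V/def2-TZVP//B3LYP-D3(BJ)/def2-SVP in the gas phase of the chloro member lies 2.1 kcal/mol above that of the methyl member.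

The group stands on C1. The bond to ask about is therefore C1-C2, and then C6-O3 at the other terminus of the diene. For the transition states, the bond orders are of Wiberg's kind, in the IAO basis, at B3LYP-D3(BJ)/def2-SVP. The two members are about the same in the C1-C2 distance, the C6-O3 distance, the share of its change in bond order that C1-C2 has made and the share of its change in bond order that C6-O3 has made, all at the transition state. On the position along the path, the transition state is central in both members.

The step ends in the bridged products `C[C@@]12C=C[C@@H](C1)O[C@@H]2C(F)F` and `FC(F)[C@H]1O[C@H]2C=C[C@]1(Cl)C2`. For these two ends of the path, the reaction energy in electronic energy between the separate, relaxed molecules of the two sides at ωB97M-V/def2-TZVP//B3LYP-D3(BJ)/def2-SVP in the gas phase for the methyl member, -18.6 kcal/mol, is lower than that for the chloro member, -17.3 kcal/mol. One pair of barriers remains, taken from the geometry's own method: the barrier in electronic energy above the separated molecules at B3LYP-D3(BJ)/def2-SVP in the gas phase for the methyl member, 8.5 kcal/mol, is lower than that for the chloro member, 10.7 kcal/mol.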